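Which bonds change in the step `CC(=O)N[CH2:3][CH2:1][N+:6](C)(C)[O-:4]>>CC(=O)N[CH:3]=[CH2:1].C[N:6](C)[OH:4]`, and what does the calculation say of its barrier? As drawn, from left to right, this step is a Cope elimination. The bond H3-O4 has to be made, and the bonds H3-C3 and C1-N6 have to be broken. The reactant `CC(=O)N[CH2:3][CH2:1][N+:6](C)(C)[O-:4]` is one neutral molecule with a formal positive charge on N6 and a formal negative charge on O4. N6 carries two methyl groups, O4 and C1. C1 bears two hydrogens and is joined to C3. C3 bears two hydrogens, one of them H3, and the nitrogen of an acetamide group. The path from O4 to H3 runs through N6, C1 and C3. Two molecules result. C3-C1 rises to a double bond in `[CH2:1]=[CH:3]NC(C)=O`, where C3 bears one hydrogen and the amide nitrogen, and C1 is a terminal methylene with two hydrogens. In `C[N:6](C)[OH:4]` O4 bears the former H3 and stands on N6, which also bears the two methyl groups, and the formal charges are gone. On geometries from B3LYP-D3(BJ)/def2-SVP throughout: electronic energies in the gas phase, with barriers from the reactant at its lowest located minimum. From B3LYP/def2-SVP to B3LYP-D3(BJ)/def2-SVP this step's barrier goes from 25.2 kcal/mol to 25.1 kcal/mol: by -0.1 kcal/mol. For that change the class's median is +0.6 kcal/mol over 58 steps computed alike; eight of ten lie between -0.2 kcal/mol and +1.3 kcal/mol; this step lies inside that span. The class moves by +0.6 kcal/mol in the median, by less than its allowance; on a single step the median may help or not; for a next step computed alike expect the barrier at B3LYP-D3(BJ)/def2-SVP within 0.8 kcal/mol of its barrier at B3LYP/def2-SVP plus the class's median: in the class itself that held for eight of ten or more of the steps. With nothing added this step's barriers at B3LYP/def2-SVP and at B3LYP-D3(BJ)/def2-SVP lie 0.1 kcal/mol apart; once the median is added the distance is 0.7 kcal/mol (the sum: 25.8 kcal/mol): within the allowance; here the barrier at B3LYP/def2-SVP taken as it is lies nearer than the sum. The 58 steps counted include this step. On the same geometries the more reliable ωB97M-V/def2-TZVP gives this step a barrier of 32.9 kcal/mol.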